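In `CC/[N+:4]([O-:8])=[CH:6]/c1ccccc1.CO[C:5]#[CH:7]>>CC[N:4]1[O:8][C:5](OC)=[CH:7][C@H:6]1c1ccccc1` the nitrone carries an ethyl group on N4 and a phenyl group on C6, while the alkyne carries a methoxy group on C5 and a hydrogen on C7. The second member, `CC/[N+:4]([O-:8])=[CH:6]/c1ccccc1.FC(F)(F)[C:5]#[CH:7]>>CC[N:4]1[O:8][C:5](C(F)(F)F)=[CH:7][C@@H:6]1c1ccccc1`, differs in one group: a trifluoromethyl group stands on C5 in place of the methoxy group. Two bonds form, C6-C7 and O8-C5, and the product ring has five atoms. The group that varies thus stands directly on C5, an atom that gains a bond to O8.

From the structures one would expect the trifluoromethyl group to pull electron density out of the triple bond and to make C7 electrophilic. The forecaster mistook C6 for the nucleophilic end, which in a nitrone is the oxygen, and so thought that this polarity should suit the nitrone, whose C6 would attack C7 while O8 would close onto C5. The forecaster reasoned that the methoxy group would feed electron density into the triple bond and make C7 nucleophilic. The forecaster argued that the pairing would then rest on the nitrone as acceptor through C6. It judged a nitrone to be only a moderate acceptor and expected a wider orbital gap for the methoxy pair. The forecaster concluded that the trifluoromethyl member would have the lower barrier and guessed a size for the difference.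

Unless the sentence names something else, read every energy as electronic energy at ωB97M-V/def2-TZVP on geometries from B3LYP-D3(BJ)/def2-SVP in the gas phase and every barrier as measured from the separated molecules. Concerning the order of the two members, the blind forecast that the trifluoromethyl member would have the lower barrier holds: the barrier in electronic energy above the separated molecules at ωB97M-V/def2-TZVP//B3LYP-D3(BJ)/def2-SVP in the gas phase for the methoxy member, 15.1 kcal/mol, is higher than that for the trifluoromethyl member, 11.8 kcal/mol. The blind forecast of 3.0 kcal/mol for the gap by which the trifluoromethyl member would lie below the other, both barriers taken in electronic energy above the separated molecules at ωB97M-V/def2-TZVP//B3LYP-D3(BJ)/def2-SVP in the gas phase, came out 0.3 kcal/mol too small, which counts as a hit. In the calculation, the barrier in electronic energy above the separated molecules at ωB97M-V/def2-TZVP//B3LYP-D3(BJ)/def2-SVP in the gas phase of the methoxy member lies 3.3 kcal/mol above that of the trifluoromethyl member. For comparison, the barrier in electronic energy above the separated molecules at B3LYP-D3(BJ)/def2-SVP in the gas phase for the trifluoromethyl member, 7.3 kcal/mol, is lower than that for the methoxy member, 10.5 kcal/mol.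

Attention now turns to each member's transition state. Charges are IAO charges and bond orders are Wiberg bond orders in the IAO basis, at B3LYP-D3(BJ)/def2-SVP. The varied group stands on C5. The bond to ask about next is O8-C5. In the optimised structures, O8-C5 at the transition state of the methoxy member, 2.16 Å, is longer than that bond at the transition state of the trifluoromethyl member, 2.01 Å. The other new bond is C6-C7. The two members are about the same in the C6-C7 distance and the charge on C6, all at the transition state. Along the path, the transition state is early in both members. At the carbon that bears the varied group, the charge on C5 at the transition state of the trifluoromethyl member, -0.04 e, is more negative than that at the transition state of the methoxy member, 0.20 e. At the terminal carbon, the charge on C7 at the transition state of the trifluoromethyl member, -0.22 e, is more positive than that at the transition state of the methoxy member, -0.35 e. At the end of the step, with the ring closed, the reaction energy in electronic energy between the separate, relaxed molecules of the two sides at ωB97M-V/def2-TZVP//B3LYP-D3(BJ)/def2-SVP in the gas phase for the methoxy member, -55.5 kcal/mol, is lower than that for the trifluoromethyl member, -50.2 kcal/mol. For the oxygen that bonds to C5, the charge on O8 at the transition state of the methoxy member, -0.48 e, is more negative than that at the transition state of the trifluoromethyl member, -0.40 e. How does the charge on O8 go with the barrier in this pair? In this pair the lower barrier in electronic energy above the separated molecules at ωB97M-V/def2-TZVP//B3LYP-D3(BJ)/def2-SVP in the gas phase goes with the less negative charge on O8 at the transition state.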